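Of the four reacting atoms in `C1CC([C@@H:6]2[CH:2]=[N:9][CH2:7]2)C1>>C1CC(/[CH:6]=[CH:2]/[N:9]=[CH2:7])C1`, C6 alone bears a group other than hydrogen: a cyclobutyl group, joined to C6 through one of its ring carbons. C6 carries one hydrogen as well, and in the reactant, `[CH:2]1=[N:9][CH2:7][C@@H:6]1C1CCC1`, it is a stereocentre. Next to it stands C2, which carries one hydrogen and no other group. C7, the other neighbour of C6, is a methylene carbon with two hydrogens. N9 carries no hydrogen and no group; it is bonded to C2 and C7 alone. The cyclobutyl ring has four carbons and stands unchanged on both sides of the reaction. As drawn, from left to right, this step is a four-electron ring opening of a 1-azetine.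

The reactant holds a four-membered ring of three carbons and one nitrogen. Going round it, C6 is bonded to C2, C2 to N9 by the one double bond of that ring, N9 to C7, and C7 back to C6. The product, `[CH2:7]=[N:9]/[CH:2]=[CH:6]/C1CCC1`, keeps the cyclobutyl ring and has no other: it is an open chain that runs from the cyclobutyl group through C6, C2 and N9 to C7, a methylene end. Reactant and product are isomers, and one molecule gives one molecule. Between them, C6-C7 breaks. C6-C2 rises to a double bond. N9-C7 rises to a double bond. C2-N9 drops to a single bond. In the product, C2-N9 lies between the two double bonds, with C6-C2 on one side and N9-C7 on the other. C6-C2 is drawn trans, with the cyclobutyl group and N9 on opposite sides of it. The neighbours of C6 in the product are a hydrogen, the cyclobutyl group and C2, and it is no stereocentre there. Every hydrogen stays on the carbon that bears it in the reactant.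

At B3LYP-D3(BJ)/def2-SVP in the gas phase: electronic energies, counted from the minimum at the reactant end of the path; a bond's progress is the share made of its change in Wiberg bond order between the path's two ends. This step's barrier is 32.2 kcal/mol and its reaction energy -7.7 kcal/mol. The saddle point has C6-C7 at 2.11 Å (bond order 0.60). There the breaking bond has come 42% of its way; in its class, 284 steps computed alike, the median is 46% and eight of ten lie between 44% and 50%: this step lies under the lower end of that span. Of these steps the half with a reaction energy of -6.2 kcal/mol or under has its saddle points at a median of 45%, the other half at 47%: in this class the bonds have come less far at the saddle points of the more downhill steps; this step is of the more downhill half. Beside two other classes computed alike, from the most downhill on, each with its median reaction energy and the median of how far the bonds have come at its saddle points: a 1,3-dipolar cycloaddition of a nitrile ylide to an alkene, 166 steps: -61.9 kcal/mol, 23%; a retro-Diels-Alder loss of an alkene from a bicyclooctadiene to an arene, 43 steps: -10.3 kcal/mol, 50%; this step's class, 284 steps: -6.2 kcal/mol, 46%. A next step of this step's class has 4 points to allow for around the class's median: eight of ten or more of its steps keep within that; less far the more downhill that next step is. At the more reliable ωB97M-V/def2-TZVP the median reaction energy for the 1,3-dipolar cycloaddition of a nitrile ylide to an alkene would be about -70 kcal/mol in place of -61.9 kcal/mol.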